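A: The forecaster had only the drawn reaction, `CN(C)[O:9][CH2:3][NH:7][CH3:8]>>[NH:7]=[CH2:3].CN(C)[O:9][CH3:8]`, the list of bonds that change, the level and the medium. It had no number from the calculation.

B: What can anyone read off that drawing?

A: C8 is the methyl carbon on N7, N7 is joined to C3, and C3 is joined to O9, which carries the dimethylamino nitrogen. C8-O9 forms, C8-N7 breaks, C3-O9 breaks, and C3-N7 rises to a double bond. The reacting atoms C8, N7, C3 and O9 make up a ring of four atoms at the transition state.

B: What did the forecaster make of that?

A: It reasoned that a methyl moving through four centres would be costly. The forecaster thought the moving carbon would be bound weakly to both partners at once, and that the four-membered array should pay at its angles. The lone pair on N7 might ease this by pushing density toward C3. O9 might help by gaining negative character and drawing the methyl toward itself. The forecaster concluded that nothing on the molecule would make the shift easy, so that cost should stay in the barrier.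

B: And the look of the transition state?

A: The forecaster judged that the bonds traded should roughly balance in energy. It reasoned that a costly step of that kind should pass through a transition state midway. The transition state should be central, with C8-N7 and C3-O9 both stretched and C8 between N7 and O9.

B: How high does the calculation place the barrier?

A: One convention comes in here: the level is M06-2X/def2-TZVP//B3LYP-D3(BJ)/def2-SVP in the gas phase and the energies are given in electronic energy, unless something else is named; a barrier is counted from the minimum at the reactant end of the path. Keeping the structures of the saddle point and of the minima on both sides as B3LYP-D3(BJ)/def2-SVP gave them, the barrier in electronic energy above the minimum at the reactant end of the path in the gas phase is 82.8 kcal/mol at B3LYP-D3(BJ)/def2-SVP, 91.0 kcal/mol at ωB97M-V/def2-TZVP and 95.2 kcal/mol at M06-2X/def2-TZVP. The blind forecast of 52.0 kcal/mol for the barrier in electronic energy above the minimum at the reactant end of the path at M06-2X/def2-TZVP//B3LYP-D3(BJ)/def2-SVP in the gas phase came out 43.2 kcal/mol too low.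

B: What about C8-N7?

A: The optimised structures have C8-N7 measuring 1.46 Å at the reactant end of the path and C8-N7 measuring 2.08 Å at the transition state. The forecast of 2.05 Å for C8-N7 came out 0.03 Å too short, which counts as a hit.

B: And C3-O9?

A: Here the structures show C3-O9 measuring 1.44 Å at the reactant end of the path and C3-O9 measuring 2.06 Å at the transition state. The forecast of 1.95 Å for C3-O9 came out 0.11 Å too short, which counts as a hit.

B: C8-O9, the new bond?

A: The calculation has C8-O9 measuring 2.13 Å and C8-O9 measuring 1.41 Å at the product end of the path.

B: What is the motion across the saddle point?

A: The saddle point has a single imaginary frequency of 500i cm-1. C8-N7 makes up 72% of the stretching of the three forming and breaking bonds in the imaginary mode, C8-O9 makes up 19% of the stretching of the three forming and breaking bonds in the imaginary mode and C3-O9 makes up 9% of the stretching of the three forming and breaking bonds in the imaginary mode. The path runs in one stage.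

B: Where on the path does that leave the transition state?

A: For this, the bond orders are of Wiberg's kind, in the IAO basis and the charges are IAO charges, at B3LYP-D3(BJ)/def2-SVP. The saddle point carries a C8-N7 bond order of 0.44 at the transition state and a C3-O9 bond order of 0.30. Beside them stand a C8-O9 bond order of 0.40 and a C3-N7 bond order of 1.63. C8-O9 stands at 40% of its change in bond order, C8-N7 stands at 57% of its change in bond order and C3-O9 stands at 68% of its change in bond order. Along the path C3-O9 changes before C8-O9. The three forming and breaking bonds have made 55% of their change in bond order on average at the transition state. The blind forecast that the transition state would be central holds: the transition state is central.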